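In `C/[CH:6]=[CH:1]/O.[H]/N=[CH:5]/[NH2:4]>>C[CH2:6][CH2:1]O.N=[C:5]=[NH:4]` the bonds to be made are C6-H5 and C1-H4, and the bonds to be broken are C5-H5 and N4-H4. The class of this step gathers steps that start from two molecules, drawn from a public data set and recomputed alike, in each of which, as here, two carbon-hydrogen bonds form, a carbon-hydrogen bond breaks, a hydrogen-nitrogen bond breaks, a carbon-nitrogen single bond becomes a double bond and a carbon-carbon double bond becomes a single bond. The class takes in which changing bonds share an atom and leaves out all else in a structure; in size the members go up to 10 non-hydrogen atoms. One reactant, `C/[CH:6]=[CH:1]/O`, is an enol: its carbon-carbon double bond joins C1, which bears the hydroxyl group and a hydrogen, to C6, which bears the methyl group and a hydrogen. The other reactant, `[H]/N=[CH:5]/[NH2:4]`, is formamidine, whose carbon C5 carries H5, a double bond to an imine nitrogen and a single bond to the amino nitrogen N4, which bears H4 and a further hydrogen. H5 passes from C5 to C6, and H4 passes from N4 to C1. At the saddle point the reacting atoms form a ring of six atoms: C1, C6, H5, C5, N4 and H4. In the same step N4-C5 rises to a double bond and C1-C6 drops to a single bond. The new carbon-hydrogen bonds make C1 and C6 methylene carbons of the alcohol `CCCO`, and C5 now bears a double bond to each nitrogen in carbodiimide, `N=C=N`. Barriers from the separated molecules, in electronic energy, in the gas phase, on geometries optimised at B3LYP-D3(BJ)/def2-SVP. 52.3 kcal/mol at B3LYP-D3(BJ)/def2-SVP, 62.4 kcal/mol at ωB97M-V/def2-TZVP: this step's barrier moves by +10.1 kcal/mol between the two. The 62 steps of its class computed alike show +10.6 kcal/mol in the median for that change, eight of ten between +9.3 kcal/mol and +12.2 kcal/mol: this step lies inside that span. An estimate for a next step of the class computed alike: its barrier at B3LYP-D3(BJ)/def2-SVP and the class's median on top, 1.6 kcal/mol either way, for the barrier at ωB97M-V/def2-TZVP; eight of ten or more of the counted steps bear that out. For this step the sum of 52.3 kcal/mol and the median is 62.9 kcal/mol; the barrier at ωB97M-V/def2-TZVP is 62.4 kcal/mol, 0.5 kcal/mol away, within the allowance; without the median the distance is 10.1 kcal/mol. This step is itself among the 62 steps counted.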